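`c1ccc([N-:3][N+:5]#[CH:2])cc1.C[CH:1]=[CH2:9]`

C2-C1 and N3-C9 are the bonds to make in `c1ccc([N-:3][N+:5]#[CH:2])cc1.C[CH:1]=[CH2:9]>>C[C@H:1]1[CH:2]=[N:5][N:3](c2ccccc2)[CH2:9]1`. I see no bond that has to break. I look at the partners. In `c1ccc([N-:3][N+:5]#[CH:2])cc1`, C2 carries one hydrogen and is joined to N5 by a triple bond as drawn. N5 is joined to N3, and N3 bears the phenyl ring. N5 has the formal plus charge and N3 the formal minus charge. In `C[CH:1]=[CH2:9]`, C1 carries the methyl group and C9 is the methylene end. C1-C9 drops to a single bond in the same step. C2-N5 is drawn triple in the reactant and double in the product.

The partner `C=CC` has two distinct ends, and that opens a fork. The second way is `c1ccc([N-:3][N+:5]#[CH:2])cc1.C[CH:1]=[CH2:9]>>C[C@H:1]1[N:3](c2ccccc2)[N:5]=[CH:2][CH2:9]1`, with C2-C9 and N3-C1 as the bonds to make. Each way closes a ring of five atoms. One product is `C[C@H:1]1[CH:2]=[N:5][N:3](c2ccccc2)[CH2:9]1`, where C1 is bonded to C2 and C9 is bonded to N3. The other is `C[C@@H:1]1[CH2:9][CH:2]=[N:5][N:3]1c1ccccc1`, where C1 is bonded to N3 and C9 is bonded to C2. The starting molecules are the same, and only the pairing of the ends differs.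

I have three questions. How far has each new bond come at its transition state? How high is each barrier? Which path has the lower one?

I take the substituted carbon at carbon path. The optimised structure has C2-C1 at 2.30 Å and N3-C9 at 2.47 Å at the transition state of the substituted carbon at carbon path. For progress I count in bond order, and bond orders are Wiberg bond orders in the IAO basis, at B3LYP-D3(BJ)/def2-SVP. C2-C1 stands at 26% of its change in bond order at the transition state of the substituted carbon at carbon path, and N3-C9 stands at 19% of its change in bond order.

Now the other path, read the same way. The optimised structure has C2-C9 at 2.30 Å and N3-C1 at 2.57 Å at the transition state of the substituted carbon at nitrogen path. C2-C9 stands at 26% of its change in bond order, and N3-C1 stands at 17% of its change in bond order.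

Both geometries are in hand. Now I turn to the heights. I fix the ground rules: here the level is ωB97M-V/def2-TZVP//B3LYP-D3(BJ)/def2-SVP in the gas phase, energies are told in electronic energy and a barrier is measured from the separated molecules, save where something else is named. I set the two paths side by side. Going from the substituted carbon at carbon path to the substituted carbon at nitrogen path lowers the barrier in electronic energy above the separated molecules at ωB97M-V/def2-TZVP//B3LYP-D3(BJ)/def2-SVP in the gas phase by 2.0 kcal/mol, from 8.2 kcal/mol to 6.2 kcal/mol.

I commit to the verdict now. The substituted carbon at nitrogen path is favoured over the substituted carbon at carbon path, of the paths computed.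

Next I compare the two five-membered rings as products. The reaction energy in electronic energy between the separate, relaxed molecules of the two sides at ωB97M-V/def2-TZVP//B3LYP-D3(BJ)/def2-SVP in the gas phase on the substituted carbon at nitrogen path, -69.1 kcal/mol, is lower than that on the substituted carbon at carbon path, -67.8 kcal/mol.

Where do the saddle points stand along their paths? The transition state is early in both paths.

One comparison remains, on the same two barriers. The barrier in electronic energy above the separated molecules at B3LYP-D3(BJ)/def2-SVP in the gas phase on the substituted carbon at carbon path, 4.6 kcal/mol, is higher than that on the substituted carbon at nitrogen path, 2.2 kcal/mol.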